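The bonds to make and break can be read off the step as drawn: `N#Cc1ccc([C:5](=[CH2:7])[N-:4][N+:2]#[C:3]c2ccccc2)cc1>>N#Cc1ccc([C:5]2=[N:4][N:2]=[C:3](c3ccccc3)[CH2:7]2)cc1`. As drawn, from left to right, this step is a 1,5-electrocyclisation of an N-vinyl nitrile imine.

C3-C7 forms, and it is the one new connection between atoms in this step. N4-C5 rises to a double bond. C5-C7 drops to a single bond. C3-N2 is drawn as a triple bond in the reactant and as a double bond in the product. Every pair of atoms joined in the reactant stays joined in the product, with nothing split off and nothing added.

The reactant is an open chain of five reacting atoms, running C7, C5, N4, N2, C3. C7 is a methylene end with two hydrogens, double-bonded to C5. C5 carries a benzene ring with a cyano group in the para position, and its third bond goes to N4. N4 has two neighbours, C5 and N2, and bears the formal negative charge. N2 bears the formal positive charge and is triple-bonded to C3. C3 carries a plain phenyl group. Neither aryl group has a bond on the list of changes, and the cyano group has none either.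

C7 and C3 are the two ends of the chain, so joining them closes a ring. What is new in the product is that ring of five atoms, C3, C7, C5, N4 and N2, with the two nitrogens side by side and no formal charge on any atom. C7 keeps its two hydrogens and now bears a carbon neighbour on each side, C3 and C5.

B3LYP-D3(BJ)/def2-SVP, gas phase, for energies, geometries and harmonic frequencies alike; in this class one molecule passes through the saddle point, and both barriers count from the reactant at its lowest located minimum. Zero-point energy is what a molecule's vibrations keep at absolute zero; a barrier takes in its change from starting point to saddle point. This reaction's barrier: 16.7 kcal/mol in electronic energy, 16.1 kcal/mol with zero-point energy; the correction is -0.6 kcal/mol. Four in five of 99 counted reactions of the class show a correction from -0.8 kcal/mol to -0.5 kcal/mol, median -0.7 kcal/mol. A margin of 0.2 kcal/mol around the electronic barrier less 0.7 kcal/mol took in at least four in five of these reactions: keep it for a further reaction. 16.7 kcal/mol less 0.7 kcal/mol leaves 16.0 kcal/mol; computed: 16.1 kcal/mol; the gap, 0.1 kcal/mol, lies inside the margin.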